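How high is the barrier of this step, and what exactly is that number counted from?

Start with what is drawn: `CC[C:6]([CH:3]=[CH2:9])=[CH2:5].CC(=O)/[CH:4]=[CH:8]/Cl>>CC[C:6]1=[CH:3][CH2:9][C@H:8](Cl)[C@@H:4](C(C)=O)[CH2:5]1`. An ethyl group sits on C6, the carbon joined to both C3 and C5. In the other molecule an acetyl group sits on C4 and a chlorine on C8, and these two carbons share the double bond. As drawn, C9-C8 and C5-C4 form, so the two molecules close into a six-membered ring. C3-C6 rises to a double bond, while C9-C3, C6-C5 and C8-C4 each drop to a single bond. As drawn, from left to right, this step is a Diels-Alder reaction. At the transition state of this path the reacting atoms form a ring of six atoms, endo with acetyl as the reference group, and s-cis at the carbonyl group on C4.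

What might one expect from these structures alone? The forecaster reasoned that the chlorine-bearing enone would be electron-poor and that the ethyl group would make the diene a willing partner. It argued that the richer end, which it took to be C9 but which is probably C5, would pair less well with C8 than with the carbon next to the carbonyl; that premise is mistaken, since the electrophilic end of the enone is its beta carbon, C8. The forecaster concluded that the barrier should stand above that of the simplest diene and enone. For the overall change it expected an exothermic step, with two pi bonds turning into two sigma bonds. The forecaster judged that the new stereocentres at C8 and C4 would trim that gain slightly.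

Now for the conventions: unless something else is named, an energy here is an electronic energy at ωB97M-V/def2-TZVP on geometries from B3LYP-D3(BJ)/def2-SVP in the gas phase and a barrier is counted from the separated molecules. The calculation gives this step a barrier of 16.2 kcal/mol above the separated molecules, in electronic energy at ωB97M-V/def2-TZVP//B3LYP-D3(BJ)/def2-SVP in the gas phase. The blind forecast of 20.0 kcal/mol for the barrier in electronic energy above the separated molecules at ωB97M-V/def2-TZVP//B3LYP-D3(BJ)/def2-SVP in the gas phase turned out 3.8 kcal/mol too high.

Next comes the starting point of the count. The two molecules can also meet first and form a complex, and that minimum is a second zero. The same saddle point has a barrier of 20.1 kcal/mol above the complex of the two partners, in electronic energy at ωB97M-V/def2-TZVP//B3LYP-D3(BJ)/def2-SVP in the gas phase. The distance between the two zeros can also be read at the level of the geometries. Counted from the complex of the two partners the barrier in electronic energy at B3LYP-D3(BJ)/def2-SVP in the gas phase is 5.5 kcal/mol higher than counted from the separated molecules. One caution: in a basis of this size each partner borrows the other's basis functions once the two are close, which lowers the complex and the transition state by a few kcal/mol against the separated molecules (basis-set superposition).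

Now keep the geometries and change the level. Side by side, the barrier in electronic energy above the separated molecules in the gas phase, always with the saddle point and the minima on both sides as optimised at B3LYP-D3(BJ)/def2-SVP, comes to 9.3 kcal/mol at B3LYP-D3(BJ)/def2-SVP, 8.6 kcal/mol at B3LYP-D3(BJ)/6-31G(d), 13.3 kcal/mol at B3LYP-D3(BJ)/def2-TZVP, 11.9 kcal/mol at M06-2X/6-31G(d) and 16.2 kcal/mol at ωB97M-V/def2-TZVP. Taking the shifts one at a time, going from B3LYP-D3(BJ)/def2-SVP to B3LYP-D3(BJ)/6-31G(d)//B3LYP-D3(BJ)/def2-SVP, in electronic energy in the gas phase, moves the barrier, counted from the separated molecules, by 0.7 kcal/mol: the two values count as about the same. Next, going from B3LYP-D3(BJ)/def2-SVP to B3LYP-D3(BJ)/def2-TZVP//B3LYP-D3(BJ)/def2-SVP, in electronic energy in the gas phase, raises the barrier, counted from the separated molecules, by 4.0 kcal/mol. Finally, going from B3LYP-D3(BJ)/def2-SVP to M06-2X/6-31G(d)//B3LYP-D3(BJ)/def2-SVP, in electronic energy in the gas phase, raises the barrier, counted from the separated molecules, by 2.6 kcal/mol.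

That leaves the question of where the step leads. The step has a reaction energy that comes to -49.3 kcal/mol between the separate, relaxed molecules of the two sides, in electronic energy at ωB97M-V/def2-TZVP//B3LYP-D3(BJ)/def2-SVP in the gas phase. The blind forecast of -39.0 kcal/mol for the reaction energy in electronic energy between the separate, relaxed molecules of the two sides at ωB97M-V/def2-TZVP//B3LYP-D3(BJ)/def2-SVP in the gas phase turned out 10.3 kcal/mol too high. The path has a reaction energy that comes to -40.1 kcal/mol between the minima at the two ends of the path, in electronic energy at ωB97M-V/def2-TZVP//B3LYP-D3(BJ)/def2-SVP in the gas phase. It also has a reaction energy that comes to -37.3 kcal/mol between the minima at the two ends of the path, in electronic energy at B3LYP-D3(BJ)/def2-SVP in the gas phase.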